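`[H]/N=[CH:7]/[N:9](C)O[CH:4]=[CH2:2]`

Which of the bonds C7-C2, N9-C4 and N9-C7 are made and which are broken in `[H]/N=[CH:7]/[N:9](C)O[CH:4]=[CH2:2]>>[H]/N=[CH:7]/[CH2:2][CH:4]1O[N:9]1C`?

In this step a carbon-carbon bond forms, a carbon-nitrogen bond forms, a carbon-nitrogen bond breaks and a carbon-carbon double bond becomes a single bond; the steps of its class, steps that start from one molecule, taken from two public data sets and computed anew, all share this pattern of bonds between the same elements. The sorting looks at the changing bonds and at which of them share an atom, at nothing beyond in the molecule; the members hold up to 10 non-hydrogen atoms.

What is the starting molecule? It is one open chain. N9 carries three neighbours: a methyl group, the oxygen atom and C7. C7 bears one hydrogen and a double bond to a nitrogen that bears hydrogen. The oxygen links N9 to C4, and C4, with one hydrogen, is joined by a double bond to C2, a methylene end.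

Which atoms change partners? N9-C7 breaks and C7-C2 forms, so C7 parts from N9 and attaches to the methylene end of the vinyl group. N9-C4 forms, and C4-C2 drops to a single bond.

What shape do the reacting atoms take at the saddle point? C7, C2, C4 and N9 form a ring of four atoms.

What is new in the product? A three-membered ring of C4, the oxygen and N9 has appeared. N9 now bears the methyl group, the oxygen and C4. C2 is now a methylene link between C4 of that ring and C7.

On geometries from B3LYP-D3(BJ)/def2-SVP throughout: electronic energies in the gas phase, with barriers from the minimum at the reactant end of the path.

Between B3LYP/def2-SVP and B3LYP-D3(BJ)/def2-SVP this step's barrier moves by -1.7 kcal/mol: from 79.8 kcal/mol to 78.1 kcal/mol. In its class, 182 steps computed alike, the same change comes to -0.7 kcal/mol in the median and to between -1.8 kcal/mol and +0.2 kcal/mol in eight of ten: this step lies inside that span. Here the allowance outweighs the class's median move, -0.7 kcal/mol; what carries over to a next step computed alike is the barrier at B3LYP/def2-SVP plus the class's median, with an allowance of 1.1 kcal/mol, as an estimate of the barrier at B3LYP-D3(BJ)/def2-SVP: it held in eight of ten or more of these steps. On this step itself the barrier at B3LYP/def2-SVP lies 1.7 kcal/mol from the one at B3LYP-D3(BJ)/def2-SVP; the median added brings it to 79.1 kcal/mol, 1.0 kcal/mol away: within the allowance. This step is one of the 182 steps counted.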